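How high is the barrier for the step `c1(Br)ccc(cc1)OC(CSc1nnc(o1)-c1[cH:3][cH:6][c:1](O)c(c1)O)=O.[CH3:9]>>C1(c2oc(SCC(Oc3ccc(Br)cc3)=O)nn2)[CH:3][C@H:6]([CH3:9])[C:1](O)=C(O)C=1`, and how long is the new bond at the saddle point?

On seeing the structures, the forecaster thought that the ring would give up its closed conjugation at the attacked carbon, and that a new carbon-carbon bond and a delocalised radical would compensate for that loss.

Now let us read the drawing together. As drawn, the step is an attack of a small carbon radical on a ring carbon of a six-membered aromatic ring. In the reactant, C6 carries a hydrogen and stands between C3 and C1, and C1 bears a hydroxyl group. The next ring carbon along from C1 bears the second hydroxyl group, and the carbon bonded to C3 bears an oxadiazole ring. One bond forms, C6-C9. In the drawn product, C3-C6 and C6-C1 are single bonds.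

From there, the forecaster expected a moderately exothermic step with an early transition state, and it reasoned that the forming bond should therefore be long. The methyl radical was thought to be weakly nucleophilic. The electron-rich catechol-type ring should be a poor partner for it, but the electron-poor oxadiazole should partly offset this. The hydroxyl group on C1 should give some stabilisation to the spin. Attack next to a hydroxyl group should add only a slight hindrance. The forecaster judged that the barrier should lie close to that for methyl addition to an unsubstituted benzene ring. It reasoned that extended conjugation and dispersion attraction in so large a molecule should pull the value slightly below that one.

Now for the calculation. The zero is the isolated molecules, in gas-phase electronic energy. Both geometries and energies were taken from a neural network potential named OrbMol v2.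

Take the height of the step first. This addition has an 8.0 kcal/mol barrier. The blind guess of 8.0 kcal/mol for the barrier turned out right to the printed digit. Next comes a reaction energy of -17.1 kcal/mol between the separate, relaxed molecules of both sides. The barrier comes from a single initial conformer.

Now look at the ring bonds around the attacked carbon, picture by picture. The reactant shows C3-C6 at 1.39 Å in the path's first minimum and C6-C1 at 1.38 Å at the start of the path. The transition state shows C3-C6 at 1.41 Å in the transition state and C6-C1 at 1.41 Å in the transition state. The product shows C3-C6 at 1.50 Å at the product end of the path and C6-C1 at 1.49 Å at the product end of the path.

That leaves your second question, the new bond. The product has a C6-C9 length of 1.54 Å at the path's end. The computed saddle point has C6-C9 at 2.17 Å at the saddle point. The guess of 2.29 Å for C6-C9 lay 0.12 Å too long. The potential approximates ωB97M-V with def2-TZVPD. The energy of the separated reactants was raised by four tenths of a kcal/mol, to match DFT on related steps.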